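Take the structures as drawn. The diene `Br/[CH:7]=[CH:1]/[CH:5]=[CH2:2]` carries a bromine on C7, and the diene `C/[CH:7]=[CH:1]/[CH:5]=[CH2:2]` carries a methyl group on that same atom. The two differ in this one group. Both meet the same dienophile, `N#C/[CH:8]=[CH:9]\C#N`, with one cyano group on C8 and one on C9.

What has to be known about the position of the change? C7 is itself a reacting atom: the new bond C7-C9 forms there, and the new bond C2-C8 forms at the other end of the diene. C5-C1 rises to a double bond. C1-C7, C2-C5 and C8-C9 each drop to a single bond. The reacting atoms form a ring of six atoms at the transition state, exo in both members.

What should the group on C7 do to the barrier? The forecaster reasoned that the dienophile was strongly electron-poor. It argued that the barrier would then depend on how well the diene could give up electron density and how well the group on C7 could tolerate partial positive character. The forecaster thought that a methyl group would push density into the diene and would ease that positive character. It reasoned that bromine would pull density out and that its lone pairs would return less than the atom took. The forecaster expected the methyl member to have the lower barrier, and it guessed at the size of the gap as well.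

The level is ωB97M-V/def2-TZVP//B3LYP-D3(BJ)/def2-SVP in the gas phase and the energies are given in electronic energy, unless something else is named; a barrier is counted from the separated molecules. On the order of the two members, the blind forecast that the methyl member would have the lower barrier holds: the barrier in electronic energy above the separated molecules at ωB97M-V/def2-TZVP//B3LYP-D3(BJ)/def2-SVP in the gas phase for the methyl member, 16.0 kcal/mol, is lower than that for the bromo member, 18.5 kcal/mol. As for the size of the gap, the blind forecast of 2.0 kcal/mol for the gap by which the methyl member would lie below the other, both barriers taken in electronic energy above the separated molecules at ωB97M-V/def2-TZVP//B3LYP-D3(BJ)/def2-SVP in the gas phase, came out 0.5 kcal/mol too small, which counts as a hit. With bromine in place of the methyl group on C7, the barrier in electronic energy above the separated molecules at ωB97M-V/def2-TZVP//B3LYP-D3(BJ)/def2-SVP in the gas phase of the bromo member lies 2.5 kcal/mol above that of the methyl member.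

What must be asked of the two transition states? The group stands on C7. The bond to ask about next is C7-C9, then C2-C8. By bond order is meant the Wiberg bond order in the IAO basis, at B3LYP-D3(BJ)/def2-SVP. How far has each bond come in each member? The two members are about the same in the mean share of their change in bond order that the two forming bonds have made, the share of its change in bond order that C2-C8 has made, the share of its change in bond order that C7-C9 has made and the synchronicity, all at the transition state. And where on the path does the saddle point sit? The transition state is early in both members.

Where does the step end? The bromo side ends at a reaction energy of -49.5 kcal/mol in electronic energy between the separate, relaxed molecules of the two sides at ωB97M-V/def2-TZVP//B3LYP-D3(BJ)/def2-SVP in the gas phase for the bromo member. The other side ends at a reaction energy of -48.5 kcal/mol in electronic energy between the separate, relaxed molecules of the two sides at ωB97M-V/def2-TZVP//B3LYP-D3(BJ)/def2-SVP in the gas phase for the methyl member.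

One check remains: the same two barriers from the method that gave the geometries. The barrier in electronic energy above the separated molecules at B3LYP-D3(BJ)/def2-SVP in the gas phase for the methyl member, 10.1 kcal/mol, is lower than that for the bromo member, 12.5 kcal/mol.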